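`C=C/[CH:8]=[N+:4](/C)[CH2-:9].C1CC1[C:6]#[CH:5]`

What happens to the barrier of this ring closure when the vinyl group on C8 gives way to a methyl group?

Look at the drawings first. The vinyl member reacts as `C=C/[CH:8]=[N+:4](/C)[CH2-:9].C1CC1[C:6]#[CH:5]>>C=C[C@H:8]1[N:4](C)[CH2:9][CH:5]=[C:6]1C1CC1`, and the methyl member as `C/[N+:4]([CH2-:9])=[CH:8]/C.C1CC1[C:6]#[CH:5]>>C[N:4]1[CH2:9][CH:5]=[C:6](C2CC2)[C@@H:8]1C`. In both, the three-atom unit runs from C8 through N4 to C9. N4 carries a methyl group and a formal plus charge, and C9 is a methylene end with a formal minus charge. The partner is the same in both: a triple bond with a cyclopropyl group on C6 and a hydrogen on C5. C8-C6 and C9-C5 form, C8-N4 drops to a single bond, C5-C6 drops to a double bond, and a five-membered ring closes. The one change sits directly on C8, an atom that gains a bond: it bears a vinyl group in one member and a methyl group in the other.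

What could one expect from that alone? The forecaster reasoned that the methyl group would act as a weak inductive donor. It expected the vinyl group to conjugate with the three-atom unit and stabilize the reactant. The forecaster argued that this conjugation would be largely lost once C8 became a saturated ring carbon. The forecaster concluded that the methyl member would have the lower barrier and put a size on the gap.

The level here is ωB97M-V/def2-TZVP//B3LYP-D3(BJ)/def2-SVP in the gas phase and the kind of energy electronic energy, save where another is named; a barrier is measured from the separated molecules. On the ordering of the two members: the blind forecast that the methyl member would have the lower barrier does not hold: the barrier in electronic energy above the separated molecules at ωB97M-V/def2-TZVP//B3LYP-D3(BJ)/def2-SVP in the gas phase for the methyl member, 2.9 kcal/mol, is higher than that for the vinyl member, 1.8 kcal/mol. The blind forecast of 2.0 kcal/mol for the gap by which the methyl member would lie below the other, both barriers taken in electronic energy above the separated molecules at ωB97M-V/def2-TZVP//B3LYP-D3(BJ)/def2-SVP in the gas phase, came out 3.1 kcal/mol too large. Going from the vinyl group to the methyl group on C8, the barrier in electronic energy above the separated molecules at ωB97M-V/def2-TZVP//B3LYP-D3(BJ)/def2-SVP in the gas phase of the methyl member lies 1.1 kcal/mol above that of the vinyl member.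

Now open up each transition state. The bond orders are of Wiberg's kind, in the IAO basis and the charges are IAO charges, at B3LYP-D3(BJ)/def2-SVP. The group that was changed stands on C8. Take C8-C6 next: C8-C6 at the transition state of the methyl member, 2.49 Å, is shorter than that bond at the transition state of the vinyl member, 2.68 Å. Then comes C9-C5, at the methylene end: C9-C5 at the transition state of the methyl member, 2.47 Å, is longer than that bond at the transition state of the vinyl member, 2.29 Å.

Now read each member on its own. In the vinyl member, C8-C6 at the transition state of the vinyl member, 2.68 Å, is longer than C9-C5, 2.29 Å. In the methyl member, C8-C6 at the transition state of the methyl member, 2.49 Å, and C9-C5, 2.47 Å, are about the same, and at the transition state of the methyl member, C9-C5 and C8-C6 are about equally far along. As for the place on the path, the transition state is early in both members.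

At the end of the step, the computed result is that the reaction energy in electronic energy between the separate, relaxed molecules of the two sides at ωB97M-V/def2-TZVP//B3LYP-D3(BJ)/def2-SVP in the gas phase for the vinyl member, -82.1 kcal/mol, is higher than that for the methyl member, -84.8 kcal/mol. Next comes a second pair of barriers, in which the barrier in electronic energy above the separated molecules at B3LYP-D3(BJ)/def2-SVP in the gas phase for the vinyl member, -1.1 kcal/mol, is lower than that for the methyl member, 0.3 kcal/mol.

That leaves the charges on the reacting atoms. The two members are about the same in the charge on C8, the charge on C6 and the charge on C5, all at the transition state. C9 remains to be looked at: the charge on C9 at the transition state of the vinyl member, -0.26 e, is more positive than that at the transition state of the methyl member, -0.31 e.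

Does the charge on C9 at the transition state go along with the barrier here?

In this pair the lower barrier in electronic energy above the separated molecules at ωB97M-V/def2-TZVP//B3LYP-D3(BJ)/def2-SVP in the gas phase goes with the less negative charge on C9 at the transition state.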